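The forecaster could see the drawn structures, the bonds that change, the level, the medium and the question asked. It could see no energy, no length and no other number from the calculation. The step as drawn is `[H]/N=C(\c1ccc2[nH]c(cc2c1)-c1cc(C)cc([c:7]1[O-:5])C)N.[CH3:8][Cl:1]>>c1([nH]c2c(cc(cc2)/C(N)=N\[H])c1)-c1[c:7](c(C)cc(c1)C)[O:5][CH3:8].[Cl-:1]`.

What happens here is a substitution of halide by an aryloxide.

What stands on each side? The substrate carries O5 on the ring carbon C7, and that ring also bears two methyl groups and an indole unit. The indole in turn bears the amidine group. The chloromethane has Cl1 on its methyl carbon C8. The O5-C8 bond forms and the C8-Cl1 bond breaks.

What would a reader of the structures foresee? The forecaster reasoned that the oxygen should be a fairly poor nucleophile for an anion. It reasoned that the charge on O5 would spread into the ring and could reach the indole and the amidine-bearing system. The forecaster thought the neighbouring indole nitrogen-hydrogen group would further stabilise the anion. It expected that contact to weaken at the transition state. The forecaster also expected the reactants to give up ion-dipole attraction and to pay for the distortion of the chloromethane. The forecaster judged the step to be moderately exothermic. It therefore expected a roughly central transition state. It guessed a barrier and a length for each of O5-C8 and C8-Cl1.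

What is the barrier?

Behind the coordinates and energies stands a neural network potential, OrbMol v2.

Gas-phase free energy (low modes after Grimme, 298 K, 1 atm) is meant, counted from the partners' complex, unless said otherwise.

The calculation arrives at a 22.5 kcal/mol barrier. The blind forecast of 20.0 kcal/mol for the barrier came out 2.5 kcal/mol too low. A single starting conformer lies behind the barrier.

What does the saddle point look like in terms of charge and bonding? The charges and the Wiberg bond orders stem from GFN2-xTB. The substrate has given up charge at the saddle point, and the chloromethane has taken up charge at the transition state. Around O5 and C8 the calculation assigns an O5-C8 bond order of 0.42 at the saddle, a C8-Cl1 bond order of 0.45 and a C7-O5 bond order of 1.23.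

Now the new bond, O5-C8. The optimised structures show O5-C8 measuring 1.45 Å at the end of the path, with O5-C8 of length 1.96 Å at the saddle point. The guess of 1.95 Å for O5-C8 was 0.01 Å too short.

What of the bond to chlorine? The computed structures have C8-Cl1 measuring 1.80 Å in the path's first minimum and C8-Cl1 measuring 2.30 Å at the transition state. The guess of 2.14 Å for C8-Cl1 ended up 0.16 Å too short. The potential was trained to match ωB97M-V/def2-TZVPD.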